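In `FC(F)[C:5]#[N+:3][S-:9].C1CC[C:4](=[O:8])C1>>FC(F)[C:5]1=[N:3][S:9][C:4]2(CCCC2)[O:8]1`, the bonds to be made are C5-O8 and S9-C4, and the bonds that change order are C5-N3 and O8-C4. The step drawn here, read from left to right, is a 1,3-dipolar cycloaddition of a nitrile sulfide to a carbonyl group.

What are you looking at on the left? The nitrile sulfide is `FC(F)[C:5]#[N+:3][S-:9]`, a chain of three atoms. Read it from the carbon end: C5 is triply bonded to N3, N3 carries a formal positive charge, and S9 stands at the other end of the chain with a formal negative charge. What else does C5 carry? A difluoromethyl group, whose carbon has two fluorines and one hydrogen. The two ends of the chain, C5 and S9, are the atoms that take up new bonds.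

The other molecule is cyclopentanone, `C1CC[C:4](=[O:8])C1`, a five-membered carbocycle. Its carbonyl carbon C4 is double-bonded to O8 and flanked by two of the four methylene groups of the ring. Which end of the chain goes to which atom of the carbonyl group? The labels tell you: C5 takes O8, and S9 takes C4.

Now turn to the product, `FC(F)[C:5]1=[N:3][S:9][C:4]2(CCCC2)[O:8]1`. What is new is a five-membered ring of C5, N3, S9, C4 and O8. O8-C4 drops to a single bond, and C5-N3, a triple bond in the nitrile sulfide, is a double bond here. N3 and S9 are drawn with no formal charge. C4 now bears O8 and S9 and is the spiro centre shared with the carbocycle, and C5 bears O8, N3 and the difluoromethyl group.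

On geometries from B3LYP-D3(BJ)/def2-SVP throughout: electronic energies in the gas phase, with barriers from the separated molecules. At B3LYP/def2-SVP this step's barrier is 10.9 kcal/mol, at B3LYP-D3(BJ)/def2-SVP 3.5 kcal/mol: a move by -7.4 kcal/mol. For that change the class's median is -7.5 kcal/mol over 42 steps computed alike; eight of ten lie between -8.9 kcal/mol and -5.9 kcal/mol; this step lies inside that span. A next step of this class computed alike: its barrier at B3LYP/def2-SVP plus the class's median, give or take 1.6 kcal/mol, is what to expect at B3LYP-D3(BJ)/def2-SVP: it held in eight of ten or more of these steps. On this step itself 10.9 kcal/mol with the median added gives 3.4 kcal/mol, 0.1 kcal/mol from the 3.5 kcal/mol at B3LYP-D3(BJ)/def2-SVP: within that allowance; with nothing added the two barriers lie 7.4 kcal/mol apart; this step is itself among the 42 steps counted.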